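Of the bonds in `COC(=O)[C:5]1=[CH:4][CH:9]=[CH:7][C:8](C)(C)[S:6]1>>COC(=O)[C:5](/[CH:4]=[CH:9]\[CH:7]=[C:8](C)C)=[S:6]`, S6-C8 has to break, and no pair of unbonded atoms has to join. As drawn, from left to right, this step is a six-electron ring opening of a 2H-thiopyran, in which the bond from sulfur to the saturated ring carbon breaks, to an open-chain thiocarbonyl compound with a cis middle double bond. The drawn ring has six atoms: S6, C5, C4, C9, C7 and C8. C5 carries the ester group and C8 carries the two methyl groups. Reading along the chain, S6-C5 rises to a double bond, C4-C5 drops to a single bond, C9-C4 rises to a double bond, C7-C9 drops to a single bond, and C8-C7 rises to a double bond. How high is the saddle point of this step, and how far does that number differ from level to level? What reaction energy belongs to each level?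

The saddle point and the minima on both sides were optimised at B3LYP-D3(BJ)/def2-SVP in the gas phase, and every other level here is a single point on those structures. Unless something else is named, barriers are counted from the reactant at its lowest located minimum and given in electronic energy, in the gas phase, at B3LYP-D3(BJ)/def2-SVP. The optimisation itself places the saddle point at a barrier of 26.4 kcal/mol above the reactant at its lowest located minimum, in electronic energy at B3LYP-D3(BJ)/def2-SVP in the gas phase. The first single point gives a barrier of 26.1 kcal/mol above the reactant at its lowest located minimum, in electronic energy at B3LYP-D3(BJ)/6-31G(d)//B3LYP-D3(BJ)/def2-SVP in the gas phase. The second comes out at a barrier of 32.3 kcal/mol above the reactant at its lowest located minimum, in electronic energy at M06-2X/6-31G(d)//B3LYP-D3(BJ)/def2-SVP in the gas phase. The third yields a barrier of 34.2 kcal/mol above the reactant at its lowest located minimum, in electronic energy at ωB97M-V/def2-TZVP//B3LYP-D3(BJ)/def2-SVP in the gas phase. The fourth yields a barrier of 32.9 kcal/mol above the reactant at its lowest located minimum, in electronic energy at ωB97X-D/def2-TZVP//B3LYP-D3(BJ)/def2-SVP in the gas phase.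

Now the open-chain thiocarbonyl compound. The optimisation itself gives a reaction energy that comes to 16.7 kcal/mol between the reactant and the product, each at its lowest located minimum, in electronic energy at B3LYP-D3(BJ)/def2-SVP in the gas phase. The first single point gives a reaction energy that comes to 16.2 kcal/mol between the reactant and the product, each at its lowest located minimum, in electronic energy at B3LYP-D3(BJ)/6-31G(d)//B3LYP-D3(BJ)/def2-SVP in the gas phase. The second comes out at a reaction energy that comes to 21.7 kcal/mol between the reactant and the product, each at its lowest located minimum, in electronic energy at M06-2X/6-31G(d)//B3LYP-D3(BJ)/def2-SVP in the gas phase. The third yields a reaction energy that comes to 23.9 kcal/mol between the reactant and the product, each at its lowest located minimum, in electronic energy at ωB97M-V/def2-TZVP//B3LYP-D3(BJ)/def2-SVP in the gas phase. The fourth yields a reaction energy that comes to 21.3 kcal/mol between the reactant and the product, each at its lowest located minimum, in electronic energy at ωB97X-D/def2-TZVP//B3LYP-D3(BJ)/def2-SVP in the gas phase.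

What remains is the distance of each barrier from that of the optimisation, taken in the same sequence. In electronic energy in the gas phase, the change from B3LYP-D3(BJ)/def2-SVP to B3LYP-D3(BJ)/6-31G(d)//B3LYP-D3(BJ)/def2-SVP moves the barrier, counted from the reactant at its lowest located minimum, by 0.3 kcal/mol: the two values count as about the same. For the second single point, in electronic energy in the gas phase, the change from B3LYP-D3(BJ)/def2-SVP to M06-2X/6-31G(d)//B3LYP-D3(BJ)/def2-SVP raises the barrier, counted from the reactant at its lowest located minimum, by 5.9 kcal/mol. For the third, in electronic energy in the gas phase, the change from B3LYP-D3(BJ)/def2-SVP to ωB97M-V/def2-TZVP//B3LYP-D3(BJ)/def2-SVP raises the barrier, counted from the reactant at its lowest located minimum, by 7.8 kcal/mol. For the fourth, in electronic energy in the gas phase, the change from B3LYP-D3(BJ)/def2-SVP to ωB97X-D/def2-TZVP//B3LYP-D3(BJ)/def2-SVP raises the barrier, counted from the reactant at its lowest located minimum, by 6.5 kcal/mol.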